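In `CC(C)/[CH:5]=[S+:9]/[O-:3].COC(=O)OC[C:2]#[CH:4]>>COC(=O)OC[C:2]1=[CH:4][C@H:5](C(C)C)[S:9][O:3]1`, two bonds have to be made: C5-C4 and O3-C2. Nothing is drawn as breaking outright, but C5-S9 drops to a single bond and C4-C2 drops to a double bond in the same step.

Take the two partners one at a time. The sulfur partner `CC(C)/[CH:5]=[S+:9]/[O-:3]` carries an isopropyl group on C5. C5 has a double bond to S9, which bears a formal plus charge, and S9 holds O3, which bears a formal minus charge. That gives a chain of three atoms with C5 and O3 as its ends. The other partner, `[CH:4]#[C:2]COC(=O)OC`, is a terminal alkyne: C4 carries a hydrogen and C2 carries a methylene carbon, and that methylene carbon bears the methyl carbonate group through an oxygen.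

Which end goes where? The drawing answers it: C5 joins the terminal carbon C4, and O3 joins C2, the carbon with the carbonate arm. In the product `COC(=O)OC[C:2]1=[CH:4][C@H:5](C(C)C)[S:9][O:3]1`, reading round the ring gives O3, C2, C4, C5, S9 and back to O3, a ring of five atoms. C4 keeps its hydrogen, C2 keeps its arm, and the double bond between them stays in the ring. S9-O3 is drawn single on both sides of the arrow, and the formal charges on S9 and O3 are gone from the product as drawn. C5 ends up with four single bonds, to hydrogen, the isopropyl group, C4 and S9, and it is a stereocentre in the drawn product. The carbonate group and the isopropyl group come through the step untouched. At the saddle point the reacting atoms form a ring of five atoms.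

How high is the barrier to this ring closure?

No structure was relaxed in a solvent: each number there rests on single points at the gas-phase geometries and is set against the gas phase; energies are electronic, at B3LYP-D3(BJ)/def2-SVP, the barrier counted from the complex of the two partners; 0.5 kcal/mol or less counts as about the same. For the closure of C5-C4 and O3-C2 the calculation gives a barrier of 14.5 kcal/mol in the gas phase. In acetonitrile the conductor-like model raises the barrier by 1.1 kcal/mol and SMD raises it by 0.7 kcal/mol. The carbonate arm hangs on C2 through a methylene carbon. In toluene the conductor-like model raises the barrier by 0.6 kcal/mol and SMD raises it by 0.4 kcal/mol: the second counts as about the same as in the gas phase. The isopropyl group stands on C5 in both the sulfur partner and the product. In the conductor-like model the barrier comes out about the same in acetonitrile and in toluene: 0.5 kcal/mol apart. Charges are IAO charges. The labelled atoms are C5, S9 and O3 of the sulfur partner and C2 and C4 of the alkyne, and at them C5-C4 and O3-C2 form, C5-S9 drops to a single bond and C4-C2 drops to a double bond. The labelled atoms bear 0.33 e less charge, whatever its sign, at the transition state than at the reactant end of the path. Of every 100 steps computed alike whose labelled atoms bear over 0.10 e less charge, signs aside, at the transition state, acetonitrile in the conductor-like model lowers the barrier in 31, leaves it about the same in 35 and raises it in 34: this step is one of the 34 with the higher barrier; in SMD acetonitrile raises this step's barrier. The def2-SVP basis is too small for the bonds of oxidised sulfur. With the geometries unchanged, a better level, ωB97M-V/def2-TZVP, gives this step a gas-phase barrier of 22.3 kcal/mol.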